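`CC[C:7](C(=O)OC)=[N+:8]=[N-:6].FC(F)[C:2]#[CH:5]`

The forecaster thought of C7 as the nucleophilic end of the dipole on seeing `CC[C:7](C(=O)OC)=[N+:8]=[N-:6].FC(F)[C:2]#[CH:5]>>CC[C@:7]1(C(=O)OC)[N:8]=[N:6][C:2](C(F)F)=[CH:5]1`. The step drawn here, read from left to right, is a 1,3-dipolar cycloaddition of a diazo compound to an alkyne. Partner A is `CC[C:7](=[N+:8]=[N-:6])C(=O)OC`, which bears N6, C7 and N8, and partner B is `[CH:5]#[C:2]C(F)F`, which bears C2 and C5.

The structures can be read as follows. C7 bears the ethyl group and the ester group. C2 bears the difluoromethyl group, and C5 is the alkyne carbon that bears hydrogen. Two bonds form, C7-C5 and N6-C2, and they close a ring of five atoms: C7, N8, N6, C2 and C5. C7-N8 drops to a single bond, C5-C2 drops from a triple to a double bond, and C7 ends up as a quaternary carbon in the ring.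

The forecaster reasoned that the ester would withdraw only moderately from C7. It reasoned that the difluoromethyl group would pull electron density out of the triple bond. The forecaster concluded that C5 should be the more electrophilic alkyne carbon and the less hindered one. It expected the contact between C7 and C5 to be the stronger of the two. The forecaster judged N6 to be a weak nucleophile. C7-C5 should therefore be the shorter forming bond at the transition state, and N6-C2 should stay the longer one. The forecaster reasoned that the frontier orbital gap should be reasonable. It expected the ethyl and ester groups at the new quaternary centre to add somewhat to the barrier, and it expected the bending of the alkyne to add to it as well. The forecaster argued that this step should be strongly exothermic and that its transition state should be early.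

The optimised saddle point has the ester carbonyl group s-trans to the C7-N8 bond and has a single imaginary frequency of 430i cm-1, and the path has a single stage. The geometry of C7-C5 comes next. The path ends with C7-C5 at 1.50 Å at the product end of the path, and the saddle point has C7-C5 at 2.19 Å at the transition state. The forecast of 2.25 Å for C7-C5 turned out 0.06 Å too long, which counts as a hit. For N6-C2 the same two points give N6-C2 at 1.43 Å at the product end of the path and N6-C2 at 2.30 Å at the transition state. The forecast of 2.55 Å for N6-C2 turned out 0.25 Å too long.

The bonding at the saddle point needs a measure of its own: by bond order is meant the Wiberg bond order in the IAO basis, by charge the IAO charge, at B3LYP-D3(BJ)/def2-SVP. On this measure C7-C5 stands at 32% of its change in bond order at the transition state, and N6-C2 stands at 23% of its change in bond order. Across the pair, the two forming bonds have made 28% of their change in bond order on average, and the structure has a synchronicity of 0.85 at the transition state. The blind forecast that the transition state would be early holds: the saddle point is early.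

The remaining bonds of the two partners stand at a C7-N8 bond order of 1.24 at the transition state, a C5-C2 bond order of 2.54 and an N8-N6 bond order of 2.31. Charge also passes between the molecules: partner A has given up 0.12 e of charge at the transition state, and partner B has taken up 0.12 e of charge at the transition state. Of the two frontier pairings across the partners, the gap from the HOMO of partner A to the LUMO of partner B at B3LYP-D3(BJ)/def2-SVP, 6.3 eV, is smaller than the gap from the HOMO of partner B to the LUMO of partner A at B3LYP-D3(BJ)/def2-SVP, 6.7 eV.

The energies remain. Here the level is ωB97M-V/def2-TZVP//B3LYP-D3(BJ)/def2-SVP in the gas phase, the energies are given in electronic energy and a barrier is counted from the separated molecules, unless something else is named. Across the step as drawn, the calculation has a reaction energy of -52.0 kcal/mol in electronic energy between the separate, relaxed molecules of the two sides at ωB97M-V/def2-TZVP//B3LYP-D3(BJ)/def2-SVP in the gas phase. The climb to the saddle point comes out as a 13.8 kcal/mol barrier in electronic energy above the separated molecules at ωB97M-V/def2-TZVP//B3LYP-D3(BJ)/def2-SVP in the gas phase. The blind forecast of 17.5 kcal/mol for the barrier in electronic energy above the separated molecules at ωB97M-V/def2-TZVP//B3LYP-D3(BJ)/def2-SVP in the gas phase turned out 3.7 kcal/mol too high.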